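`C[CH:3]=[CH2:1].C[N:9](C)[CH:2](O)[CH3:5]`

Look at a ring of six atoms, the reacting atoms at the saddle point of this step: C1, C3, N9, C2, C5 and H5, in that order around the ring. Here is the reaction as drawn, with those labels on the atoms, except for the hydrogen: `C[CH:3]=[CH2:1].C[N:9](C)[CH:2](O)[CH3:5]>>C[CH:3]([CH3:1])[N:9](C)C.O[CH:2]=[CH2:5]`.

What can you read off it? On the left, N9, with its two methyl groups, is bonded to C2, which also bears a hydroxyl group. C5 is the neighbour of C2 and carries H5. In the other molecule, C3 and C1 are joined by a double bond. Now compare the right side. C3-N9 forms and C1-H5 forms, while N9-C2 breaks and H5-C5 breaks. C2-C5 rises to a double bond, and C3-C1 drops to a single bond. Two bonds form and two break in the same step.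

The saddle point and the minima on both sides were optimised at B3LYP-D3(BJ)/def2-SVP. Every other level here is a single point on those geometries. What is open? How high is the barrier at the geometry's own level, what is the reaction energy, and how far do the numbers differ at the other levels?

Begin with the convention for what comes: barriers are counted from the separated molecules; unless something else is named they are given in electronic energy, in the gas phase, at B3LYP-D3(BJ)/def2-SVP. How high is the barrier, then? The calculation finds a 56.9 kcal/mol barrier in electronic energy above the separated molecules at B3LYP-D3(BJ)/def2-SVP in the gas phase. And the two sides of the reaction? Between them stands a reaction energy in electronic energy between the separate, relaxed molecules of the two sides at B3LYP-D3(BJ)/def2-SVP in the gas phase that comes to 2.7 kcal/mol.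

Now keep the basis set and turn to B3LYP/def2-SVP. What do you get? For the saddle point there is a 66.7 kcal/mol barrier in electronic energy above the separated molecules at B3LYP/def2-SVP//B3LYP-D3(BJ)/def2-SVP in the gas phase. For the two sides there is a reaction energy in electronic energy between the separate, relaxed molecules of the two sides at B3LYP/def2-SVP//B3LYP-D3(BJ)/def2-SVP in the gas phase that comes to 3.4 kcal/mol. Going from B3LYP-D3(BJ)/def2-SVP to B3LYP/def2-SVP//B3LYP-D3(BJ)/def2-SVP, in electronic energy in the gas phase, raises the barrier, counted from the separated molecules, by 9.7 kcal/mol.

Two levels remain, each with another functional and another basis set. Take M06-2X/def2-TZVP next. Its single points yield a 59.5 kcal/mol barrier in electronic energy above the separated molecules at M06-2X/def2-TZVP//B3LYP-D3(BJ)/def2-SVP in the gas phase. The two sides stand apart by a reaction energy in electronic energy between the separate, relaxed molecules of the two sides at M06-2X/def2-TZVP//B3LYP-D3(BJ)/def2-SVP in the gas phase that comes to 2.9 kcal/mol. Going from B3LYP-D3(BJ)/def2-SVP to M06-2X/def2-TZVP//B3LYP-D3(BJ)/def2-SVP, in electronic energy in the gas phase, raises the barrier, counted from the separated molecules, by 2.6 kcal/mol.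

And the last one, ωB97M-V/def2-TZVP? Here you find a 60.1 kcal/mol barrier in electronic energy above the separated molecules at ωB97M-V/def2-TZVP//B3LYP-D3(BJ)/def2-SVP in the gas phase. For the two sides you have a reaction energy in electronic energy between the separate, relaxed molecules of the two sides at ωB97M-V/def2-TZVP//B3LYP-D3(BJ)/def2-SVP in the gas phase that comes to 2.8 kcal/mol. Going from B3LYP-D3(BJ)/def2-SVP to ωB97M-V/def2-TZVP//B3LYP-D3(BJ)/def2-SVP, in electronic energy in the gas phase, raises the barrier, counted from the separated molecules, by 3.2 kcal/mol.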